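Read off the drawing of `C[C:2](N)=[O:4].O=[C:9](O)[CH3:1]>>C[C:2](N)([O:4][C:9](=O)O)[CH3:1]`, the amide carbon C2 carries a methyl group and an amino group beside its double bond to O4, and the acid carbon C9 carries a hydroxyl group and a doubly bonded oxygen beside the methyl carbon C1. In this step, as in every member of its class, a carbon-carbon bond forms, a carbon-oxygen bond forms, a carbon-carbon bond breaks and a carbon-oxygen double bond becomes a single bond; the members are steps that start from two molecules, all from a public data set and recomputed here. In the steps of one class the same bonds change and the same ones share an atom; the members have at most 10 non-hydrogen atoms. The molecule on the left is acetamide and its partner on the right is acetic acid, both uncharged as drawn. C1-C9 breaks, and the acid carbon C9 loses its methyl carbon. C2-C1 forms, a new bond from that methyl carbon to the amide carbon. C9-O4 forms, a new bond from the acid carbon to the oxygen of the amide, and C2-O4 drops to a single bond. C1 is the one atom here that exchanges one carbon neighbour for another. At the saddle point the reacting atoms C1, C2, O4 and C9 form a ring of four atoms. What is new in the product `C[C:2]([CH3:1])(N)[O:4][C:9](=O)O` is the pair of bonds C2-C1 and C9-O4: C2 now bears two methyl groups, the amino group and O4, all by single bonds, O4 bridges C2 and C9, and C9 bears three oxygens and no carbon, as the carbon of a monoester of carbonic acid.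

B3LYP-D3(BJ)/def2-SVP for energies, geometries and harmonic frequencies alike, ideal gases at 298.15 K and 1 atm each; in this class two molecules meet at the saddle point, and barriers count from the separated molecules. Three terms lead from the electronic barrier to the free energy of activation: zero-point energy, thermal enthalpy, and minus the temperature times the entropy, each as a change. For this step the calculation gives 77.6 kcal/mol in electronic energy and 91.9 kcal/mol in free energy: its correction is +14.3 kcal/mol. At the saddle point the two partners travel and tumble as one body; the free motion that is lost shows in the entropy term, +15.3 kcal/mol by itself. In the 72 steps counted for this class the median correction is +13.2 kcal/mol, four in five from +11.1 kcal/mol to +15.2 kcal/mol; this step's correction lies inside that range. With only the electronic barrier of a further step in hand: add 13.2 kcal/mol, keep 2.1 kcal/mol as margin; at least four of five counted steps lay inside. Checked on this step itself: 90.8 kcal/mol from the rule, 91.9 kcal/mol from the calculation, a distance of 1.1 kcal/mol, inside the margin.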